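`[CH:7]#[N+:5][CH2-:9].C[CH:4]=[O:8]`

One change only: the group on C7 is hydrogen in one member and phenyl in the other. Everything else stays put, and `CC=O` is the partner in both. Written out for my own later use, the hydrogen member is `[CH:7]#[N+:5][CH2-:9].C[CH:4]=[O:8]>>C[C@H:4]1[CH:7]=[N:5][CH2:9][O:8]1` and the phenyl member is `c1ccc([C:7]#[N+:5][CH2-:9])cc1.C[CH:4]=[O:8]>>C[C@@H:4]1[C:7](c2ccccc2)=[N:5][CH2:9][O:8]1`.

Reading the drawings: C7 carries the triple bond to N5, and C9 is the methylene end on the other side of N5. Two bonds form, C7-C4 and C9-O8. C4-O8 drops to a single bond, and C7-N5 drops to a double bond. The product is a five-membered ring.

Note where the varied group stands: directly on C7, an atom that gains a bond. C9-O8 forms at the other end of the reacting chain, with N5 between C7 and C9.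

Open questions, then. What does swapping hydrogen for phenyl do to the barrier? At the transition state, how far has each new bond come, and what charge sits on C7? Where does each step end?

The barrier comes first. Energies are given in electronic energy at ωB97M-V/def2-TZVP//B3LYP-D3(BJ)/def2-SVP in the gas phase, unless something else is named, and a barrier is counted from the separated molecules. With that fixed, from the hydrogen member to the phenyl member the barrier in electronic energy above the separated molecules at ωB97M-V/def2-TZVP//B3LYP-D3(BJ)/def2-SVP in the gas phase goes down by 1.7 kcal/mol, from 2.6 kcal/mol to 0.9 kcal/mol.

Now each member's transition state. Charges are IAO charges and bond orders are Wiberg bond orders in the IAO basis, at B3LYP-D3(BJ)/def2-SVP. The transition state is early in both members. The bond to ask about next is C7-C4, the one at the atom carrying the group, and the one to hold it against is C9-O8. Which of the two has come further in the phenyl member? At the transition state of the phenyl member, C7-C4 is further along than C9-O8.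

Stay on C7 for a moment and look at its charge, at the one atom whose group was changed. The charge on C7 at the transition state of the phenyl member, 0.04 e, is more positive than that at the transition state of the hydrogen member, -0.09 e. Then the remaining atoms and the evenness of the bond changes. Across the rest of the saddle point, the two members are about the same in the mean share of their change in bond order that the two forming bonds have made, the charge on C9, the charge on C4, the charge on O8 and the synchronicity, all at the transition state.

Last question, the end of the step. The new ring carries phenyl on C7 in one member and hydrogen in the other. The reaction energy in electronic energy between the separate, relaxed molecules of the two sides at ωB97M-V/def2-TZVP//B3LYP-D3(BJ)/def2-SVP in the gas phase for the phenyl member, -62.2 kcal/mol, is lower than that for the hydrogen member, -60.6 kcal/mol. A second pair of barriers closes these notes: the barrier in electronic energy above the separated molecules at B3LYP-D3(BJ)/def2-SVP in the gas phase for the hydrogen member, 1.3 kcal/mol, is higher than that for the phenyl member, -1.0 kcal/mol.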